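How does this step run, bond by bond, and how high is its barrier: `COC(=O)O[C:1]1=[C:2](OC)[CH2:9][O:4][C:6](=O)[CH2:7]1>>COC(=O)O[C:1]([C:2](OC)=[CH2:9])=[CH2:7].O=[C:6]=[O:4]`?

Let us start with the drawing and go round the ring atom by atom. The ring has six members: C1, C2, C9, O4, C6 and C7. C1 and C2 share the one ring double bond. C1 carries a methyl carbonate group, attached through an oxygen atom, and C2 carries a methoxy group. Next to C2 stands C9, a methylene group bonded to the ring oxygen O4. O4 is bonded to C6, the carbonyl carbon of the lactone, and C7, a second methylene group, joins C6 back to C1.

Now compare the two sides of the arrow. On the right, the carbons C7, C1, C2 and C9 form an open chain with a double bond at each end, and the carbonate and methoxy groups are still in their places on C1 and C2. C6 has left with O4 and its carbonyl oxygen as carbon dioxide. So two ring bonds have to break: C7-C6 and C9-O4. C7-C1 rises to a double bond, and so does C2-C9. O4-C6 also rises to a double bond, and C1-C2 drops to a single bond.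

As drawn, from left to right, this step is a retro-hetero-Diels-Alder loss of carbon dioxide from a 3,6-dihydro-2-pyranone to a diene.

Before we open the calculation, it helps to hear what a forecaster reasoned from the structures alone. To the forecaster no intermediate was plausible. It expected a single transition state, reached in one continuous motion. The two breaking bonds should differ, though. The forecaster thought that C9-O4, an allylic bond inside an ester, would be the weaker of the pair. It expected C7-C6 to be the stronger bond and to break behind it, so C9-O4 should change first. The forecaster reasoned that the gain of carbon dioxide should about offset the loss of the ring bonds. It concluded that the transition state should sit near the middle of the path, with both bonds stretched and neither broken. The forecaster thought that this ring would demand fairly forcing heat. It reasoned that the substitution on the diene part should ease that demand somewhat, and it inferred its barrier from these two thoughts.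

That is as much as the drawing can offer, so let us walk along the path itself. The level is B3LYP-D3(BJ)/def2-SVP in the gas phase and the energies are given in electronic energy, unless something else is named; a barrier is counted from the minimum at the reactant end of the path. Bond orders are Wiberg bond orders in the IAO basis.

The two ring bonds that must break are the ones to keep an eye on, and their lengths and bond orders tell the story at each stop. Take them at a stop near the start of the stretch: at 4% of the stretch of the path in which the bonds change the electronic energy at B3LYP-D3(BJ)/def2-SVP in the gas phase is 15.8 kcal/mol above the minimum at the reactant end of the path, with C7-C6 at 1.53 Å (bond order 0.93), C9-O4 at 1.62 Å (0.84).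

Where, then, is the top of the climb? The transition state lies at 49% of the stretch of the path in which the bonds change. What do the two ring bonds look like there? At 49% of the stretch of the path in which the bonds change the electronic energy at B3LYP-D3(BJ)/def2-SVP in the gas phase is 39.0 kcal/mol above the minimum at the reactant end of the path, with C7-C6 at 1.73 Å (bond order 0.66), C9-O4 at 2.15 Å (0.31). Concerning its place on the path, the blind forecast that the transition state would be central holds: judged by how far the bond changes have come, the transition state is central.

How high is that top? The calculation gives a barrier of 39.0 kcal/mol in electronic energy above the minimum at the reactant end of the path at B3LYP-D3(BJ)/def2-SVP in the gas phase. Beside it stands a barrier of 45.2 kcal/mol in electronic energy above the minimum at the reactant end of the path at ωB97M-V/def2-TZVP//B3LYP-D3(BJ)/def2-SVP in the gas phase. For the height, the blind forecast of 31.0 kcal/mol for the barrier in electronic energy above the minimum at the reactant end of the path at B3LYP-D3(BJ)/def2-SVP in the gas phase lies 8.0 kcal/mol under the calculated value.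

Do C7-C6 and C9-O4 change together, or one after the other? Look at where each bond stands in its own change. C9-O4 reaches half of its change at 39% of the stretch of the path in which the bonds change, and C7-C6 reaches half of its change at 61% of that stretch. At the transition state, C7-C6 is less advanced than C9-O4. As to the sequence, the blind forecast that C9-O4 would change before C7-C6 along the path holds: along the path C9-O4 changes before C7-C6. The forecast that the path would run in one stage holds: along the path the bonds change in one stage.

Move on along the path and look at the same two ring bonds once more: at 99% of the stretch of the path in which the bonds change the electronic energy at B3LYP-D3(BJ)/def2-SVP in the gas phase is 13.5 kcal/mol above the minimum at the reactant end of the path, with C7-C6 at 2.35 Å (bond order 0.08), C9-O4 at 2.51 Å (0.02). At 99% of that stretch the path is not yet at its end: the energy there lies 21.2 kcal/mol above the minimum at the product end of the path. The step as a whole has a reaction energy in electronic energy between the minima at the two ends of the path at B3LYP-D3(BJ)/def2-SVP in the gas phase that comes to -7.7 kcal/mol. At this level and between these minima, the step runs further downhill than the near balance that the forecaster expected.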